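If one saddle point can be quoted as several different barriers, which number is the barrier of this ring opening?

Patience, and start with the drawing: `CO[C:1]1=[N:3][C@@H:5](c2ccc(C(F)(F)F)cc2)[CH2:7]1>>CO[C:1](/[N:3]=[CH:5]/c1ccc(C(F)(F)F)cc1)=[CH2:7]`. On the left, C1 carries a methoxy group and is double-bonded to N3. C5, the other neighbour of N3, carries one hydrogen and an aryl ring with a trifluoromethyl group at its para position. C7 is a methylene group that joins C5 to C1. The ring drawn on the left has four atoms.

Now read across to the right. C7-C5 breaks. C1-N3 drops to a single bond, while C7-C1 rises to a double bond and N3-C5 rises to a double bond. On that side C1 still holds its methoxy group, C7 is a methylene end, and C5 still holds its aryl ring and its hydrogen.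

As drawn, from left to right, this step is a four-electron ring opening of a 1-azetine.

So much comes from the structures alone, and it leaves your question open. How high does the saddle point stand between these two ends? From which point is that height counted, and in what kind of energy? How far does the figure move when the geometries stay as they are and the energy is worked out another way?

We need a convention before any energy: barriers are counted from the minimum at the reactant end of the path; unless something else is named they are given in electronic energy, in the gas phase, at ωB97M-V/def2-TZVP//B3LYP-D3(BJ)/def2-SVP. For this ring opening the calculation finds a 34.6 kcal/mol barrier in electronic energy above the minimum at the reactant end of the path at ωB97M-V/def2-TZVP//B3LYP-D3(BJ)/def2-SVP in the gas phase.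

Now the level of theory. Keeping the structures of the saddle point and of the minima on both sides as B3LYP-D3(BJ)/def2-SVP gave them, the barrier in electronic energy above the minimum at the reactant end of the path in the gas phase is 29.2 kcal/mol at B3LYP-D3(BJ)/def2-SVP, 29.7 kcal/mol at B3LYP/6-31G(d), 35.0 kcal/mol at M06-2X/6-31G(d), 33.9 kcal/mol at M06-2X/def2-TZVP and 34.6 kcal/mol at ωB97M-V/def2-TZVP.

Each of those figures can also be set against the level that supplied the geometries, one comparison at a time. For the first comparison, going from B3LYP-D3(BJ)/def2-SVP to B3LYP/6-31G(d)//B3LYP-D3(BJ)/def2-SVP, in electronic energy in the gas phase, moves the barrier, counted from the minimum at the reactant end of the path, by 0.5 kcal/mol, which counts as about the same. Next, going from B3LYP-D3(BJ)/def2-SVP to M06-2X/6-31G(d)//B3LYP-D3(BJ)/def2-SVP, in electronic energy in the gas phase, raises the barrier, counted from the minimum at the reactant end of the path, by 5.8 kcal/mol. Finally, going from B3LYP-D3(BJ)/def2-SVP to M06-2X/def2-TZVP//B3LYP-D3(BJ)/def2-SVP, in electronic energy in the gas phase, raises the barrier, counted from the minimum at the reactant end of the path, by 4.6 kcal/mol.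

That leaves the far end of the path, where the open chain stands. What separates it from the four-membered ring?

The ring opening has a reaction energy in electronic energy between the minima at the two ends of the path at ωB97M-V/def2-TZVP//B3LYP-D3(BJ)/def2-SVP in the gas phase that comes to 5.8 kcal/mol. The same step shows a reaction energy in electronic energy between the minima at the two ends of the path at B3LYP-D3(BJ)/def2-SVP in the gas phase that comes to -0.9 kcal/mol.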